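`OC[C@H:9]([C:8]#[CH:5])[OH:1]`

The question asks what the barrier of one step comes to in two kinds of calculation, where the step stands among its class, and what to allow for on a next step of that class. The reacting carbon C9 bears a hydroxyl group with oxygen O1, a hydroxymethyl group, one hydrogen and an ethynyl group, whose inner carbon is C8 and whose terminal carbon C5 carries one hydrogen: `OC[C@H:9]([C:8]#[CH:5])[OH:1]>>OC[CH:9]=[C:8]=[CH:5][OH:1]`. The steps of one class all share one pattern of changing bonds between the same elements; in this step a carbon-oxygen bond forms, a carbon-oxygen bond breaks, a carbon-carbon single bond becomes a double bond and a carbon-carbon triple bond becomes a double bond; the members are steps that start from one molecule, taken from two public data sets and computed anew. In the steps of one class the same bonds change and the same ones share an atom; the members have at most 8 non-hydrogen atoms.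

The reactant `[CH:5]#[C:8][C@H:9]([OH:1])CO` is a diol on a four-carbon chain with a terminal alkyne, and C9 is a stereocentre as drawn. The hydroxyl oxygen O1 passes from C9 to the terminal alkyne carbon. C9-O1 breaks and O1-C5 forms. C8-C5 drops to a double bond, and C9-C8 rises to a double bond. C8 stands between the two carbons that exchange the oxygen and bears no hydrogen. At the saddle point the reacting atoms O1, C9, C8 and C5 form a ring of four atoms. New in the product `[OH:1][CH:5]=[C:8]=[CH:9]CO` is an allene with C8 at its centre: C5 now bears the hydroxyl group and one hydrogen, and C9 bears the hydroxymethyl group and one hydrogen.

On geometries from B3LYP-D3(BJ)/def2-SVP throughout: electronic energies in the gas phase, with barriers from the minimum at the reactant end of the path. This step's barrier is 65.8 kcal/mol at B3LYP/def2-SVP and 65.2 kcal/mol at B3LYP-D3(BJ)/def2-SVP: it moves by -0.6 kcal/mol. That move has a median of -0.8 kcal/mol in its class (34 steps computed alike) and runs from -1.4 kcal/mol to -0.5 kcal/mol in eight of ten: this step lies inside that span. For a next step of this class computed alike, add the class's median to its barrier at B3LYP/def2-SVP and allow 0.6 kcal/mol either way for the barrier at B3LYP-D3(BJ)/def2-SVP: it held in eight of ten or more of these steps. Left as it stands, this step's 65.8 kcal/mol at B3LYP/def2-SVP lies 0.6 kcal/mol from its barrier at B3LYP-D3(BJ)/def2-SVP; the sum with the median, 65.0 kcal/mol, is 0.2 kcal/mol off, within the allowance. This step belongs to the 34 steps counted.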